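Student: How do I read this step, `Cc1cc2c(C)coc2cc1[C@@H](C)CC/[CH:2]=[N:10]/c1ccc(F)cc1.C/[CH:6]=[CH:8]/[N:4]1CCC[C@H]1[C:1](=O)[OH:9]>>Cc1cc2c(C)coc2cc1[C@@H](C)CC[C@H:2]([NH:10]c1ccc(F)cc1)[C@@H:6](C)/[CH:8]=[N+:4]1/CCC[C@H]1[C:1](=O)[O-:9]`, from the drawing alone?

Tutor: At the transition state, where does H9 stand between O9 and N10? Let us work toward that from the structures. In kind, the step is an addition of a proline enamine to an imine. In the reactants, C2 is doubly bonded to N10, and N10 carries the fluorinated benzene ring. C6 bears a methyl group and is doubly bonded to C8, and C8 is bonded to the ring nitrogen N4. The ring carbon next to N4 carries the carboxylic acid group, whose O9 holds H9. In the product, C2 and C6 are bonded, the former H9 is bonded to N10, N4 has a formal positive charge and O9 a formal negative charge. So two bonds form, C2-C6 and N10-H9, and one breaks, H9-O9. C8-C6 turns into a single bond, N4-C8 becomes a double bond, and C2-N10 becomes a single bond.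

How close are C2 and C6 in the transition structure, and what of the two bonds to H9 there? The saddle point shows lengths of 2.22 Å for C2-C6 and 1.04 Å for N10-H9 and 1.70 Å for H9-O9 in the transition state. Beside that picture stands H9-O9 measuring 0.99 Å at the path's reactant end. The other side of the step has a C2-C6 separation of 1.57 Å at the product end of the path and N10-H9 measuring 1.02 Å at the product end.

Now to the bonds themselves. GFN2-xTB supplied the bond orders, of Wiberg's kind. For the bonds that form and break, the transition state has C2-C6 with a bond order of 0.33 in the transition structure, N10-H9 with a bond order of 0.82 and H9-O9 with a bond order of 0.07. Around C8 the same structure has C8-C6 with a bond order of 1.42 and N4-C8 with a bond order of 1.39. Around C2 and O9 it has C2-N10 with a bond order of 1.40 and O9-C1 with a bond order of 1.44.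

How high is the step, then? The zero is the separate molecules, with gas-phase free energy (298 K and 1 atm, low modes treated after Grimme), where nothing else is named. The neural network potential OrbMol v2 gave both geometries and energies. The computation finds a barrier of 18.8 kcal/mol. And where does the step close? It closes with a reaction energy of 5.2 kcal/mol, between the isolated, relaxed molecules of both sides. The path began from a single initial conformer. The potential aims to copy ωB97M-V with def2-TZVPD. The energy of the saddle point was lowered by three tenths of a kcal/mol, to agree with DFT on related steps.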